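Which groups sit on or next to the reacting atoms? Both reactions start from the same chain of three nitrogens, `C/[N:2]=[N+:5](\C)[N-:8]C(=O)OC`. N8 carries a methoxycarbonyl group and a formal negative charge, N5 carries a methyl group and a formal positive charge, and N2 carries a methyl group. The alkene partner is `[CH2:6]=[CH:1]C(=O)OC` in the methoxycarbonyl member and `[CH2:6]=[CH:1]OC(C)=O` in the acetoxy member. Each alkene has an unsubstituted end, C6, and a substituted end, C1. The bonds N2-C6 and N8-C1 form, so a ring closes. The drawn product `COC(=O)[C@H:1]1[CH2:6][N:2](C)[N:5](C)[N:8]1C(=O)OC` holds a five-membered ring of three nitrogens and two carbons. The one change stands on C1, an atom that gains a bond: its group is joined through carbon in the methoxycarbonyl member and through oxygen in the acetoxy member.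

What should that change do to the barrier? The forecaster reasoned that the methyl groups would push electron density toward N2. The forecaster expected the ester of the methoxycarbonyl member to pull density from C6 and make it the electrophilic carbon for N2 to attack. In the acetoxy member the oxygen was expected to donate into the double bond and make C6 nucleophilic. More distortion would then be needed before the bonds form, and the barrier should be higher there. The forecaster concluded that the methoxycarbonyl member would have the lower barrier, and it judged how wide the gap would be.

What follows is electronic energy at ωB97M-V/def2-TZVP on geometries from B3LYP-D3(BJ)/def2-SVP in the gas phase wherever nothing else is named, with each barrier counted from the separated molecules. On the order of the two barriers, the blind forecast that the methoxycarbonyl member would have the lower barrier holds: the barrier in electronic energy above the separated molecules at ωB97M-V/def2-TZVP//B3LYP-D3(BJ)/def2-SVP in the gas phase for the methoxycarbonyl member, 6.7 kcal/mol, is lower than that for the acetoxy member, 14.7 kcal/mol. The blind forecast of 3.0 kcal/mol for the gap by which the methoxycarbonyl member would lie below the other, both barriers taken in electronic energy above the separated molecules at ωB97M-V/def2-TZVP//B3LYP-D3(BJ)/def2-SVP in the gas phase, came out 5.0 kcal/mol too small. Set side by side in the calculation, the barrier in electronic energy above the separated molecules at ωB97M-V/def2-TZVP//B3LYP-D3(BJ)/def2-SVP in the gas phase of the acetoxy member lies 8.0 kcal/mol above that of the methoxycarbonyl member. For the same two transition states, the barrier in electronic energy above the separated molecules at B3LYP-D3(BJ)/def2-SVP in the gas phase for the methoxycarbonyl member, -1.7 kcal/mol, is lower than that for the acetoxy member, 5.6 kcal/mol.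

What do those transition states look like? Each is endo, and that of the methoxycarbonyl member is s-cis. Charges are IAO charges and bond orders are Wiberg bond orders in the IAO basis, at B3LYP-D3(BJ)/def2-SVP. The varied group stands on C1. The bond to ask about next is N8-C1. In the calculation, the share of its change in bond order that N8-C1 has made at the transition state of the acetoxy member, 37%, is larger than that at the transition state of the methoxycarbonyl member, 29%. At the unsubstituted end of the alkene, the two members are about the same in the share of its change in bond order that N2-C6 has made and the charge on N2, all at the transition state. In the methoxycarbonyl member, N2-C6 is further along than N8-C1 at the transition state of the methoxycarbonyl member.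

Where does the step end? For the two closed rings, the reaction energy in electronic energy between the separate, relaxed molecules of the two sides at ωB97M-V/def2-TZVP//B3LYP-D3(BJ)/def2-SVP in the gas phase for the acetoxy member, -53.1 kcal/mol, is lower than that for the methoxycarbonyl member, -48.6 kcal/mol.

What charge sits on the two alkene carbons at the transition state? On the substituted carbon, the charge on C1 at the transition state of the acetoxy member, 0.08 e, is more positive than that at the transition state of the methoxycarbonyl member, -0.17 e. On the unsubstituted carbon, the charge on C6 at the transition state of the acetoxy member, -0.30 e, is more negative than that at the transition state of the methoxycarbonyl member, -0.22 e.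

Does the charge on C6 go along with the barrier in this pair?

In this pair the lower barrier in electronic energy above the separated molecules at ωB97M-V/def2-TZVP//B3LYP-D3(BJ)/def2-SVP in the gas phase goes with the less negative charge on C6 at the transition state.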